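The forecaster judged that the benzene ring carrying the allyl ether would bear the main cost of this step. The reaction as drawn is `c1(c(c(c2c(O)cc(O)cc2o1)=O)O)-[c:2]1[cH:9][c:4](c2oc(-c3cc(OC)c(O)cc3)c(C)c2c1)[O:5][CH2:8][CH:1]=[CH2:7]>>Cc1c(oc2c1C=[C:2](c1c(c(=O)c3c(O)cc(cc3o1)O)O)[C@@H:9]([CH2:7][CH:1]=[CH2:8])[C:4]2=[O:5])-c1ccc(c(c1)OC)O`. The drawing shows the Claisen rearrangement of an allyl aryl ether.

Which atoms take part? In the reactant O5 is bonded to the ring carbon C4 and joins it to the allyl chain through C8, and C1 and C7 carry the terminal double bond. C9 is a neighbour of C4 on the benzene ring and bears hydrogen. C2, next to C9, carries a fused oxygen ring system with a ketone and three hydroxyl groups. The other neighbour of C4 is a ring-fusion carbon shared with the furan ring.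

Which bonds change? Between the two drawn structures C7-C9 forms and C8-O5 breaks. O5-C4 rises to a double bond, so C4 is a carbonyl carbon in the product. C4-C9 and C9-C2 drop to single bonds. C1-C8 becomes double and C7-C1 turns into a single bond, so the chain is joined to C9 through the carbon that was its terminal alkene carbon. In the product C9 is a saturated ring carbon with its hydrogen and the chain, and the benzene ring of the reactant is gone.

How high should the barrier be? The forecaster reasoned that the loss of benzene character would dominate the cost. The forecaster assumed that the fused furan would give some bond fixation in the ring. It reasoned that the substituent at C2 could stabilise the developing dienone through conjugation. Both effects should lower the barrier only a little.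

What should the transition state look like? The forecaster pictured both partial bonds as long. It reasoned that the weak ether bond would stretch first, since the ring carbon should resist bonding until the benzene ring was giving up its character. It expected the breaking C8-O5 bond to be somewhat shorter than the forming C7-C9 bond.

How high is the barrier in the calculation? The measure is gas-phase electronic energy, from the reactant-side minimum, if nothing else is said. The structures and energies were computed with a neural network potential named OrbMol v2. The step has a barrier that comes to 34.2 kcal/mol. The blind guess of 36.0 kcal/mol for the barrier was 1.8 kcal/mol too high. The barrier is that of one starting conformer.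

What does the step cost overall? The calculation adds a reaction energy of 2.8 kcal/mol from the first minimum to the last.

How much bonding do the reacting atoms share at the transition state? Bond orders are Wiberg values, by GFN2-xTB. The two bonds of the drawn change show a C7-C9 bond order of 0.36 at the transition state and a C8-O5 bond order of 0.34. The ring bonds at C9 show a C4-C9 bond order of 1.21 and a C9-C2 bond order of 1.19. The oxygen on the ring has an O5-C4 bond order of 1.42. The allyl chain has a C1-C8 bond order of 1.47 and a C7-C1 bond order of 1.46.

And the lengths? The ether bond appears as C8-O5 at 1.44 Å in the path's first minimum and as C8-O5 at 2.03 Å at the transition state. The guess of 2.18 Å for C8-O5 turned out 0.15 Å too long. The new bond appears as C7-C9 at 1.56 Å at the path's product end and as C7-C9 at 2.16 Å at the saddle. The forecast of 2.32 Å for C7-C9 was 0.16 Å too long. The potential approximates ωB97M-V with def2-TZVPD. To agree with DFT on similar steps, the energy of the saddle point was lowered by three tenths of a kcal/mol.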